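A: Start from the drawings. The ethyl member is `CC[C:6](C)(C)[C:7]#[N:2]`, and it goes to `CC[C:6](C)(C)[N+:2]#[C-:7]`. C6 is a quaternary carbon that carries two methyl groups, an ethyl group and the cyano carbon C7.

B: And the other one?

A: The amino member is `C[C:6](C)(N)[C:7]#[N:2]`, going to `C[C:6](C)(N)[N+:2]#[C-:7]`. Again two methyl groups and the cyano group on C6, with an amino group where the ethyl group stood.

B: Then the varied group sits directly on a reacting atom. In both, C6-C7 breaks and C6-N2 forms, and C6 takes part in each.

A: Yes. The forecaster reasoned that C6 would turn cation-like as the cyanide unit swings round. It expected the barrier to depend on how well the groups on C6 support that charge. The lone pair of the amino nitrogen should help strongly, in the forecaster's view. The forecaster thought that three alkyl groups would offer much weaker support. It therefore expected the amino member to have the clearly lower barrier.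

B: Before any energy, the convention please.

A: Here it is: barriers are counted from the minimum at the reactant end of the path; unless something else is named they are given in electronic energy, in the gas phase, at ωB97M-V/def2-TZVP//B3LYP-D3(BJ)/def2-SVP. As to which member comes out where, the blind forecast that the amino member would have the lower barrier holds: the barrier in electronic energy above the minimum at the reactant end of the path at ωB97M-V/def2-TZVP//B3LYP-D3(BJ)/def2-SVP in the gas phase for the ethyl member, 58.5 kcal/mol, is higher than that for the amino member, 45.6 kcal/mol.

B: What is the distance between the two?

A: The computed result is that the barrier in electronic energy above the minimum at the reactant end of the path at ωB97M-V/def2-TZVP//B3LYP-D3(BJ)/def2-SVP in the gas phase of the ethyl member lies 12.9 kcal/mol above that of the amino member. The blind forecast of 10.0 kcal/mol for the gap by which the amino member would lie below the other, both barriers taken in electronic energy above the minimum at the reactant end of the path at ωB97M-V/def2-TZVP//B3LYP-D3(BJ)/def2-SVP in the gas phase, came out 2.9 kcal/mol too small.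

B: Now the transition states. The group stands on C6, and the bond that C6 gives up is C6-C7. How far has it come?

A: One note on the measure: bond orders are Wiberg bond orders in the IAO basis, at B3LYP-D3(BJ)/def2-SVP. For that bond, the share of its change in bond order that C6-C7 has made at the transition state of the amino member, 83%, is larger than that at the transition state of the ethyl member, 59%.

B: And the bond that is made, C6-N2?

A: There the optimised structures say that the share of its change in bond order that C6-N2 has made at the transition state of the ethyl member, 36%, is larger than that at the transition state of the amino member, 13%. Within the amino member, C6-C7 is further along than C6-N2 at the transition state of the amino member.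

B: What about the two bonds averaged?

A: In the calculation, the mean share of their change in bond order that the two forming and breaking bonds have made at the transition state of the amino member, 48%, and that at the transition state of the ethyl member, 48%, are about the same, and the transition state is central in both members.

B: How evenly do the two bonds change?

A: On that count, the synchronicity at the transition state of the ethyl member, 0.76, is larger than that at the transition state of the amino member, 0.27.

B: Where does the step end in each case?

A: At the isonitrile end, the reaction energy in electronic energy between the minima at the two ends of the path at ωB97M-V/def2-TZVP//B3LYP-D3(BJ)/def2-SVP in the gas phase for the amino member, 15.4 kcal/mol, is lower than that for the ethyl member, 17.7 kcal/mol.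

B: Does the progress of C6-C7 at the transition state go along with the barrier here?

A: In this pair the lower barrier in electronic energy above the minimum at the reactant end of the path at ωB97M-V/def2-TZVP//B3LYP-D3(BJ)/def2-SVP in the gas phase goes with the larger share of its change in bond order that C6-C7 has made at the transition state.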